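`C=C[C:6](C(=O)OC)=[N+:3]=[N-:2].N#C[C:7](C#N)=[CH2:8]`

Two bonds have to be made: C6-C7 forms between the diazo carbon and the dicyano-substituted carbon of the alkene, and N2-C8 forms between the terminal nitrogen and the methylene end. No bond is broken outright. In the drawn structures C6-N3 drops to a single bond, and C7-C8 drops to a single bond as well. The whole step is `C=C[C:6](C(=O)OC)=[N+:3]=[N-:2].N#C[C:7](C#N)=[CH2:8]>>C=C[C@@:6]1(C(=O)OC)[N:3]=[N:2][CH2:8][C:7]1(C#N)C#N`. The diazo compound `C=C[C:6](=[N+:3]=[N-:2])C(=O)OC` carries a vinyl group and a methyl ester group on C6; the alkene `[CH2:8]=[C:7](C#N)C#N` carries both cyano groups on C7. The product `C=C[C@@:6]1(C(=O)OC)[N:3]=[N:2][CH2:8][C:7]1(C#N)C#N` is a five-membered heterocycle in which C6 and C7 are neighbours, each bearing two substituents. At the saddle point the reacting atoms form a ring of five atoms, with the ester carbonyl group s-trans to the reacting C6-N3 double bond.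

The saddle point and the minima on both sides were optimised at B3LYP-D3(BJ)/def2-SVP; every other level enters as a single point on those geometries. How high is the barrier at the geometry's own level, and by how much does the number differ at each of the other levels? For all energies, the level is B3LYP-D3(BJ)/def2-SVP in the gas phase and the energies are given in electronic energy, unless something else is named; a barrier is counted from the separated molecules.

The shifts come before the barriers, with the levels taken by name. With the dispersion-corrected name kept and the basis set changed, going from B3LYP-D3(BJ)/def2-SVP to B3LYP-D3(BJ)/6-31G(d)//B3LYP-D3(BJ)/def2-SVP, in electronic energy in the gas phase, lowers the barrier, counted from the separated molecules, by 1.3 kcal/mol. For the level without the correction in its name, going from B3LYP-D3(BJ)/def2-SVP to B3LYP/6-31G(d)//B3LYP-D3(BJ)/def2-SVP, in electronic energy in the gas phase, raises the barrier, counted from the separated molecules, by 9.7 kcal/mol. With the triple-zeta basis set, going from B3LYP-D3(BJ)/def2-SVP to B3LYP-D3(BJ)/def2-TZVP//B3LYP-D3(BJ)/def2-SVP, in electronic energy in the gas phase, raises the barrier, counted from the separated molecules, by 4.5 kcal/mol. Two range-separated levels remain: going from B3LYP-D3(BJ)/def2-SVP to ωB97X-D/def2-SVP//B3LYP-D3(BJ)/def2-SVP, in electronic energy in the gas phase, raises the barrier, counted from the separated molecules, by 4.2 kcal/mol, and going from B3LYP-D3(BJ)/def2-SVP to ωB97M-V/def2-TZVP//B3LYP-D3(BJ)/def2-SVP, in electronic energy in the gas phase, raises the barrier, counted from the separated molecules, by 7.0 kcal/mol.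

As for the barriers themselves, on the geometries optimised at B3LYP-D3(BJ)/def2-SVP, the saddle point's and those of the minima on both sides, the barrier in electronic energy above the separated molecules in the gas phase comes to 7.4 kcal/mol at B3LYP-D3(BJ)/def2-SVP, 17.0 kcal/mol at B3LYP/6-31G(d), 6.0 kcal/mol at B3LYP-D3(BJ)/6-31G(d), 11.9 kcal/mol at B3LYP-D3(BJ)/def2-TZVP, 14.4 kcal/mol at ωB97M-V/def2-TZVP and 11.5 kcal/mol at ωB97X-D/def2-SVP.

What of the reaction energy? The optimisation level yields a reaction energy in electronic energy between the separate, relaxed molecules of the two sides at B3LYP-D3(BJ)/def2-SVP in the gas phase that comes to -12.5 kcal/mol. The single points supply a reaction energy in electronic energy between the separate, relaxed molecules of the two sides at B3LYP-D3(BJ)/6-31G(d)//B3LYP-D3(BJ)/def2-SVP in the gas phase that comes to -15.5 kcal/mol and a reaction energy in electronic energy between the separate, relaxed molecules of the two sides at B3LYP/6-31G(d)//B3LYP-D3(BJ)/def2-SVP in the gas phase that comes to -4.8 kcal/mol. Next stands a reaction energy in electronic energy between the separate, relaxed molecules of the two sides at B3LYP-D3(BJ)/def2-TZVP//B3LYP-D3(BJ)/def2-SVP in the gas phase that comes to -6.9 kcal/mol. The remaining two levels return a reaction energy in electronic energy between the separate, relaxed molecules of the two sides at ωB97X-D/def2-SVP//B3LYP-D3(BJ)/def2-SVP in the gas phase that comes to -20.2 kcal/mol and a reaction energy in electronic energy between the separate, relaxed molecules of the two sides at ωB97M-V/def2-TZVP//B3LYP-D3(BJ)/def2-SVP in the gas phase that comes to -20.3 kcal/mol.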